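`C=[C:5]([CH:9]=[C:7](C)C)[NH:8]N`

The bonds to look at are N8-C7 and C7-C9, in `C=[C:5]([CH:9]=[C:7](C)C)[NH:8]N>>C=[C:5]1[CH-:9][C:7](C)(C)[N@@H+:8]1N`. A carbon-nitrogen bond forms and a carbon-carbon double bond becomes a single bond: this step and the other members of its class, steps that start from one molecule, taken from a public data set and computed anew, share this pattern of bonds. In the steps of one class the same bonds change and the same ones share an atom; the members have at most 10 non-hydrogen atoms.

The reactant is a single open-chain molecule, a hydrazine built on a diene. N8 is the inner nitrogen: it carries one hydrogen and an amino group, and it sits on C5. C5 bears a methylene end through a double bond and is tied to C9 by a single bond. C9 has one hydrogen and a double bond to C7, and C7 carries two methyl groups. The chain N8, C5, C9, C7 has four atoms, and its two ends are the atoms that meet. N8-C7 forms as a new bond, and C7-C9 drops to a single bond. The product holds a four-membered ring of N8, C5, C9 and C7, with the methylene end outside it on C5. N8 now bears a formal positive charge beside its hydrogen and amino group, C9 a formal negative charge beside its one hydrogen, and C7 four single bonds: to N8, to C9 and to its two methyl groups.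

Geometries from B3LYP-D3(BJ)/def2-SVP; on them electronic energies in the gas phase, barriers from the minimum at the reactant end of the path. 64.1 kcal/mol at B3LYP/def2-SVP, 63.2 kcal/mol at B3LYP-D3(BJ)/def2-SVP: this step's barrier moves by -0.9 kcal/mol between the two. Over 96 steps of the class, computed alike, that change has a median of -0.4 kcal/mol; its middle eight tenths run from -1.3 kcal/mol to +0.4 kcal/mol: this step lies inside that span. In the median the class hardly moves, by -0.4 kcal/mol: what matters is the allowance; for a next step computed alike expect the barrier at B3LYP-D3(BJ)/def2-SVP within 0.9 kcal/mol of its barrier at B3LYP/def2-SVP plus the class's median: it held in eight of ten or more of these steps. Taken as it is, this step's barrier at B3LYP/def2-SVP misses the one at B3LYP-D3(BJ)/def2-SVP by 0.9 kcal/mol; adding the median gives 63.7 kcal/mol and leaves 0.5 kcal/mol: within the allowance. The 96 steps counted include this step.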